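How far along its path does the saddle point of the step `C[C@@H:2]1[CH:4]=[C:9](OC(F)(F)F)[CH2:1][N:7]=[N:5]1>>C/[CH:2]=[CH:4]\[C:9](OC(F)(F)F)=[CH2:1].[N:7]#[N:5]` lie, and where does that place it among steps of its class?

The bonds to be broken are C2-N5 and C1-N7. In the same step C2-C4 rises to a double bond, C9-C1 rises to a double bond, N7-N5 rises to a triple bond and C4-C9 drops to a single bond. The step drawn here, read from left to right, is a retro-Diels-Alder loss of dinitrogen from a 3,6-dihydropyridazine to a diene.

The reactant is a six-membered ring of four carbons and two nitrogens. Going round it from C2, that carbon is bonded to C4, C4 to C9 by a double bond, C9 to C1, C1 to N7, N7 to N5 by a double bond, and N5 to C2, which closes the ring. C2 is a saturated carbon: it bears a methyl group and one hydrogen, and it is the only stereocentre of the ring. C4 bears one hydrogen. C9 bears a trifluoromethoxy group, attached through its oxygen atom, and the carbon of that group holds three fluorines. C1 is a methylene group with two hydrogens and no other substituent. N5 and N7 bear nothing beyond their ring bonds.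

The two carbons that carry the breaking bonds are therefore unlike as drawn: C2 holds the methyl group, and C1 holds hydrogens alone. The trifluoromethoxy group stands on the carbon next to C1, whereas the ring carbon next to C2 is C4, which holds just a hydrogen.

Two molecules come out of the step. One is dinitrogen, made of N5 and N7 joined by their triple bond. The other is an open-chain diene with the four carbons C2, C4, C9 and C1 in a row, double bonds at C2-C4 and C9-C1, and a single bond at C4-C9. The methyl group stays on C2, the trifluoromethoxy group stays on C9, and C1 is the terminal methylene group of the chain. C2 is a stereocentre in the ring and a doubly bonded carbon in the diene. The double bond at C2-C4 is drawn cis: the methyl group and C9 stand on the same side of it.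

At B3LYP-D3(BJ)/def2-SVP in the gas phase: electronic energies, counted from the minimum at the reactant end of the path; a bond's progress is the share made of its change in Wiberg bond order between the path's two ends. The step has a barrier of 11.6 kcal/mol and a reaction energy of -33.2 kcal/mol. The saddle point in numbers: C2-N5 1.81 Å (bond order 0.58) and C1-N7 1.89 Å (bond order 0.55). At the saddle point the two breaking bonds have come 40% of their way on the mean; its class, 274 steps computed alike, has a median of 38%, with eight of ten from 35% to 41%: this step lies at the upper edge of that span, within a point of its end. Cut in two at their median reaction energy, -31.5 kcal/mol, these steps stand so: the more downhill half has its saddle points at a median of 38%, the other half at 39%: within a point of each other: in this class the two halves do not part; this step is of the more downhill half. Three classes computed alike, in the order of their median reaction energies, each with that median and with the median of how far the bonds have come at its saddle points: this step's class, 274 steps: -31.5 kcal/mol, 38%; a rearrangement of an isocyanide to a nitrile, 195 steps: -19.3 kcal/mol, 61%; a Chugaev elimination, 42 steps: +2.6 kcal/mol, 45%. Eight of ten or more of the steps of this step's class keep within 3 points of its median; allow for as much on a next step of the class.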